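The alkyne `CCOC(=O)[C:1]#[C:5]C(F)(F)F` carries an ester group on C1 and a trifluoromethyl group on C5, one substituent on each alkyne carbon. The ring `[CH:4]1=[CH:2]C[CH:8]=[CH:6]1` has five carbons: C2 and C8 are each bonded to the ring's methylene carbon, and the chain from C2 through C4 and C6 to C8 carries two double bonds. What do these two molecules become?

The step as drawn is `C1[CH:2]=[CH:4][CH:6]=[CH:8]1.CCOC(=O)[C:1]#[C:5]C(F)(F)F>>CCOC(=O)[C:1]1=[C:5](C(F)(F)F)[C@H:8]2C[C@@H:2]1[CH:4]=[CH:6]2`. Two bonds form, C2-C1 and C8-C5, and the methylene carbon links C2 and C8 in the product. C4-C6 rises to a double bond. C2-C4 drops to a single bond, and C6-C8 drops to a single bond. C1-C5 is a triple bond in the alkyne and a double bond in the product, where its carbons still bear the ester and trifluoromethyl groups. As drawn, from left to right, this step is a Diels-Alder reaction with an alkyne as the dienophile. Turning an acyl group about its bond to the alkyne carbon can give more than one saddle point, and only one of them is given here, so its barrier is not shown to be the lowest; in a check of twelve reactions of ester and ketone alkynes (b3lyp-d3bj with def2-svp, three starts each, one group turned) two or three were found, the next about as high as the lowest on ten.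

Where do the structures behind the energies come from? The saddle point and the minima on both sides were optimised at B3LYP-D3(BJ)/def2-SVP in gas phase, and at that saddle point the reacting atoms form a ring of six atoms. Every other level here is a single point on those structures.

How far does the barrier differ from level to level? For what comes, unless the sentence names something else, read every energy as electronic energy at B3LYP-D3(BJ)/def2-SVP in the gas phase and every barrier as measured from the separated molecules. Begin with the two levels that change the basis set alone. From B3LYP-D3(BJ)/def2-SVP to B3LYP-D3(BJ)/6-31G(d)//B3LYP-D3(BJ)/def2-SVP the barrier, counted from the separated molecules, moves by 0.9 kcal/mol: the two values count as about the same; both barriers are in electronic energy in the gas phase. From B3LYP-D3(BJ)/def2-SVP to B3LYP-D3(BJ)/def2-TZVP//B3LYP-D3(BJ)/def2-SVP the barrier, counted from the separated molecules, rises by 3.5 kcal/mol; both barriers are in electronic energy in the gas phase.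

Three levels remain, each with a functional of another name. From B3LYP-D3(BJ)/def2-SVP to M06-2X/6-311+G(d,p)//B3LYP-D3(BJ)/def2-SVP the barrier, counted from the separated molecules, rises by 3.1 kcal/mol; both barriers are in electronic energy in the gas phase. From B3LYP-D3(BJ)/def2-SVP to PBE0-D3(BJ)/def2-TZVP//B3LYP-D3(BJ)/def2-SVP the barrier, counted from the separated molecules, moves by 0.7 kcal/mol: the two values count as about the same; both barriers are in electronic energy in the gas phase. From B3LYP-D3(BJ)/def2-SVP to ωB97M-V/def2-TZVP//B3LYP-D3(BJ)/def2-SVP the barrier, counted from the separated molecules, rises by 5.3 kcal/mol; both barriers are in electronic energy in the gas phase.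

How high is the barrier itself at each level? In the same order of levels, one set of structures, the saddle point and the minima on both sides as optimised at B3LYP-D3(BJ)/def2-SVP, gives a barrier in electronic energy above the separated molecules in the gas phase of 3.5 kcal/mol at B3LYP-D3(BJ)/def2-SVP, 2.6 kcal/mol at B3LYP-D3(BJ)/6-31G(d), 7.0 kcal/mol at B3LYP-D3(BJ)/def2-TZVP, 6.6 kcal/mol at M06-2X/6-311+G(d,p), 4.2 kcal/mol at PBE0-D3(BJ)/def2-TZVP and 8.8 kcal/mol at ωB97M-V/def2-TZVP.

And what separates the two molecules from the product in energy? At the level of the geometry, the calculation gives a reaction energy of -47.7 kcal/mol at B3LYP-D3(BJ)/def2-SVP in the gas phase, in electronic energy, between the separate, relaxed molecules of the two sides. For the two levels that change the basis set alone, the step shows a reaction energy of -48.3 kcal/mol at B3LYP-D3(BJ)/6-31G(d)//B3LYP-D3(BJ)/def2-SVP in the gas phase, in electronic energy, between the separate, relaxed molecules of the two sides and a reaction energy of -39.0 kcal/mol at B3LYP-D3(BJ)/def2-TZVP//B3LYP-D3(BJ)/def2-SVP in the gas phase, in electronic energy, between the separate, relaxed molecules of the two sides. The next two levels in the order bring a reaction energy of -47.2 kcal/mol at M06-2X/6-311+G(d,p)//B3LYP-D3(BJ)/def2-SVP in the gas phase, in electronic energy, between the separate, relaxed molecules of the two sides and a reaction energy of -50.2 kcal/mol at PBE0-D3(BJ)/def2-TZVP//B3LYP-D3(BJ)/def2-SVP in the gas phase, in electronic energy, between the separate, relaxed molecules of the two sides. The order ends with a reaction energy of -47.7 kcal/mol at ωB97M-V/def2-TZVP//B3LYP-D3(BJ)/def2-SVP in the gas phase, in electronic energy, between the separate, relaxed molecules of the two sides.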